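Four bonds have to change in `O=C(C(F)(F)F)[C:5]1=C[CH:2]=[CH:12][CH2:7][CH2:3]1.O=C1OC(=O)[CH:8]=[CH:9]1>>O=C(C(F)(F)F)[c:5]1c[cH:2][cH:12][cH:7][cH:3]1.O=C1OC(=O)[CH2:8][CH2:9]1`: H7-C7 and C3-H3 break, H7-C9 and H3-C8 form. As drawn, from left to right, this step is a transfer of two hydrogens from a dihydroarene to an alkene, drawn as one step. Take nothing beyond the drawing yet. The ring of `O=C([C:5]1=C[CH:2]=[CH:12][CH2:7][CH2:3]1)C(F)(F)F` has six members, and one of them bears a carbonyl group with a trifluoromethyl group on it. That member is C5. H7 sits on C7 and H3 on C3, C7 is bonded to C3, and C3 is bonded to C5. Both hydrogens thus leave neighbouring ring carbons. The other molecule, `O=C1[CH:9]=[CH:8]C(=O)O1`, is a five-membered ring with two carbonyl groups and one ring oxygen. Its carbon-carbon double bond joins C8 and C9. On the right of the arrow, C9-C8 drops to a single bond in `O=C1[CH2:9][CH2:8]C(=O)O1`, with the former H7 on C9 and the former H3 on C8, and the ring of `O=C(c1ccccc1)C(F)(F)F` is a benzene ring.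

Before any number is believed, its terms must be plain. Terms of the energies: the level is B3LYP-D3(BJ)/def2-SVP in the gas phase and the energies are given in electronic energy, unless something else is named; a barrier is counted from the complex of the two partners. Terms of the bonds: by bond order is meant the Wiberg bond order in the IAO basis.

Start with H7 and H3: how far do they stand from C9 and C8 at a point on the climb, and what has that cost? At 27% of the stretch of the path in which the bonds change the electronic energy at B3LYP-D3(BJ)/def2-SVP in the gas phase is 23.5 kcal/mol above the complex of the two partners, with H7-C9 at 1.72 Å (bond order 0.11), H3-C8 at 1.76 Å (0.10), H7-C7 at 1.12 Å (0.80), C3-H3 at 1.12 Å (0.82). Keep an eye on C7 and C3, the carbons that give up the hydrogens.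

Where does the transition state lie? The transition state lies at 49% of the stretch of the path in which the bonds change. Does that make it early or late? Judged by how far the bond changes have come, the transition state is early. How high is it? The calculation finds a barrier of 31.1 kcal/mol in electronic energy above the complex of the two partners at B3LYP-D3(BJ)/def2-SVP in the gas phase. Beside it stands a barrier of 38.9 kcal/mol in electronic energy above the complex of the two partners at ωB97M-V/def2-TZVP//B3LYP-D3(BJ)/def2-SVP in the gas phase.

Has H7 left C7 as far as it has reached C9? At the transition state, H7-C7 and H7-C9 are about equally far along. And H3, between C3 and C8? At the transition state, C3-H3 and H3-C8 are about equally far along. Do H7-C9 and H3-C8 change together, or one after the other? Along the path H7-C9 and H3-C8 change together.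

Further along, how firmly are the former H7 and H3 bound to C9 and C8, and what remains of H7-C7 and C3-H3? At 76% of the stretch of the path in which the bonds change the electronic energy at B3LYP-D3(BJ)/def2-SVP in the gas phase is 1.4 kcal/mol above the complex of the two partners, with H7-C9 at 1.10 Å (bond order 0.81), H3-C8 at 1.11 Å (0.80), H7-C7 at 1.70 Å (0.10), C3-H3 at 1.69 Å (0.11). The point at 76% of that stretch is not the path's end: its energy stands 36.2 kcal/mol above the minimum at the product end of the path. For the whole path the calculation reports a reaction energy in electronic energy between the minima at the two ends of the path at B3LYP-D3(BJ)/def2-SVP in the gas phase that comes to -34.8 kcal/mol.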